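Start at the reactant end of the path, with the ether as drawn: `C/[CH:4]=[CH:7]\[CH2:8][O:6]/[CH:5]=[CH:3]/c1ccc(O)cc1`. O6 carries two carbon arms. On one side is C5, double-bonded to C3, and C3 bears a para-hydroxyphenyl group; O6 and that group are trans across this double bond. On the other side is the methylene carbon C8, joined to C7, which is double-bonded to C4, and C4 bears the methyl group; C8 and the methyl group are cis. Walking from C3 through C5, O6, C8 and C7 to C4 gives a chain of six atoms with C3 and C4 at its two ends.

The product end is `C[C@H:4]([CH:7]=[CH2:8])[C@H:3](c1ccc(O)cc1)[CH:5]=[O:6]`. That is an aldehyde at C5, with C3 holding the para-hydroxyphenyl group, the aldehyde carbon and C4, while C4 holds the methyl group and a vinyl group made of C7 and C8.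

Reading the two drawings against each other: C3-C4 forms and O6-C8 breaks. C5-O6 rises to a double bond, and C8-C7 rises to a double bond. C3-C5 drops to a single bond, and C7-C4 drops to a single bond.

One definition for these notes: by bond order is meant the Wiberg bond order in the IAO basis.

Open questions for this step. How high is the barrier? Where along the path does the transition state lie? Do C3-C4 and O6-C8 change together, or one after the other? Does the path stop anywhere on the way?

Energies need a convention too: unless something else is named, an energy here is an electronic energy at B3LYP-D3(BJ)/def2-SVP in the gas phase, and a barrier is counted from the minimum at the reactant end of the path.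

The two pairs of atoms to watch are C3 with C4 and O6 with C8. The place to start looking at them is near the beginning of the stretch in which the bonds change. At 4% of the stretch of the path in which the bonds change the electronic energy at B3LYP-D3(BJ)/def2-SVP in the gas phase is 16.8 kcal/mol above the minimum at the reactant end of the path, with C3-C4 at 2.80 Å (bond order 0.02), O6-C8 at 1.57 Å (0.82).

Next, the top of the climb. In the calculation, the reacting atoms there form a ring of six atoms, a boat, running through C3, C5, O6, C8, C7 and C4. The transition state comes at 38% of the stretch of the path in which the bonds change, and judged by how far the bond changes have come, the transition state is central. The climb to it comes out as a 28.9 kcal/mol barrier in electronic energy above the minimum at the reactant end of the path at B3LYP-D3(BJ)/def2-SVP in the gas phase. Beside that stands a 35.9 kcal/mol barrier in electronic energy above the minimum at the reactant end of the path at ωB97M-V/def2-TZVP//B3LYP-D3(BJ)/def2-SVP in the gas phase.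

Now the two bonds at that saddle point: which of them has moved on further? At the transition state, C3-C4 is less advanced than O6-C8. Across the whole stretch, along the path C3-C4 lags behind O6-C8. In numbers, O6-C8 reaches half of its change at 29% of the stretch of the path in which the bonds change, and C3-C4 reaches half of its change at 62% of that stretch.

And the question of a stop on the way? The path runs in one stage.

The last place to look at lies past the transition state, on the way to the aldehyde, with the same two pairs of atoms in view. At 76% of the stretch of the path in which the bonds change the electronic energy at B3LYP-D3(BJ)/def2-SVP in the gas phase is 17.8 kcal/mol above the minimum at the reactant end of the path, with C3-C4 at 2.05 Å (bond order 0.65), O6-C8 at 2.45 Å (0.05).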